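`CCC[C:4]#[N+:6][N-:1][C:8](c1ccccc1)=[O:7]`

A propyl group sits on C4 and a phenyl group on C8 in the reactant of `CCC[C:4]#[N+:6][N-:1][C:8](c1ccccc1)=[O:7]>>CCC[c:4]1[n:6][n:1][c:8](-c2ccccc2)[o:7]1`. As drawn, from left to right, this step is a ring closure of an N-acyl nitrile imine to a 1,3,4-oxadiazole. One molecule stands on each side of the arrow. The reacting atoms of the reactant lie in an open chain of five: C4, N6, N1, C8 and O7, in that order along the bonds. C4 carries the propyl group and has a triple bond to N6, which bears a formal positive charge. N6 is bonded to N1, which bears a formal negative charge and no hydrogen. N1 is bonded to C8, the carbonyl carbon. C8 holds the phenyl group and a double bond to O7, the carbonyl oxygen. The two formal charges stand on neighbouring nitrogens, and the molecule as a whole is neutral. C4 and O7 stand at the two ends of the chain, and these are the atoms that must join. The one new bond is C4-O7, and no bond breaks. C8-O7 drops to a single bond. N1-C8 rises to a double bond. C4-N6 drops from a triple to a double bond. Neither the propyl group nor the phenyl group takes part in a bond change. The product carries no formal charges and holds a new five-membered ring of one oxygen, two nitrogens and two carbons, with the propyl group on C4 and the phenyl group on C8. Geometries from B3LYP-D3(BJ)/def2-SVP; on them electronic energies in the gas phase, barriers from the reactant at its lowest located minimum. From B3LYP-D3(BJ)/def2-SVP to B3LYP-D3(BJ)/def2-TZVP this step's barrier goes from 7.7 kcal/mol to 6.7 kcal/mol: by -1.0 kcal/mol. Among the 97 steps of its class computed alike the median move is -0.2 kcal/mol; between -0.9 kcal/mol and -0.1 kcal/mol lie eight of ten: this step lies under the lower end of that span. Between B3LYP-D3(BJ)/def2-SVP and B3LYP-D3(BJ)/def2-TZVP the class's median move is small, -0.2 kcal/mol: on a next step of this class computed alike it is the allowance that counts: 0.7 kcal/mol around the barrier at B3LYP-D3(BJ)/def2-SVP with the median added, as in eight of ten or more of these steps. This step's own sum, 7.5 kcal/mol, misses its barrier at B3LYP-D3(BJ)/def2-TZVP by 0.8 kcal/mol: more than the allowance; with nothing added the two barriers lie 1.0 kcal/mol apart; this step is one of the 97 steps counted.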